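`CC(C)[C:9]1=[CH:6][C:7](=O)[C@@H:5]1[Si](C)(C)C>>CC(C)/[C:9]([CH:6]=[C:7]=O)=[CH:5]\[Si](C)(C)C`

`C[Si](C)(C)[C@H:5]1[C:7](=O)[CH:6]=[C:9]1c1ncco1>>C[Si](C)(C)/[CH:5]=[C:9](\c1ncco1)[CH:6]=[C:7]=O`

The two reactions drawn here belong to one class: read from left to right, each is an electrocyclic ring opening of a cyclobutenone to a vinylketene.

The one change between the two structures is the group on C9: the isopropyl member carries an isopropyl group there, bound through its central carbon, and the oxazol-2-yl member carries an oxazole ring, bound through the carbon that stands between the ring nitrogen and the ring oxygen. Each reactant is a cyclobutenone, a four-membered ring with one ketone carbonyl and one carbon-carbon double bond. Going round the ring, C7 bears the carbonyl oxygen, C6 bears one hydrogen and is double-bonded to C9, and C5 bears one hydrogen and a trimethylsilyl group and closes the ring to C7. In both reactions C7-C5 breaks, and no bond forms between atoms that were apart. C6-C9 drops to a single bond, while C9-C5 and C7-C6 each rise to a double bond. The varied group thus sits on an atom of the changing bonds: C9 is bonded directly to C5, one end of the breaking bond, and keeps its three neighbours. Each product is an open-chain vinylketene, with C7 double-bonded to both C6 and its oxygen, and with C5, bearing the trimethylsilyl group, double-bonded to C9.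

The barriers are given in electronic energy, all of them at B3LYP-D3(BJ)/def2-SVP; a gap is called only where it is larger than 1.0 kcal/mol; the zero of both barriers is the reactant at its lowest located minimum; the geometries come from the gas phase for both media. In the gas phase the calculation gives 25.9 kcal/mol for the isopropyl member and 24.9 kcal/mol for the oxazol-2-yl member; the gap, 1.0 kcal/mol, is too close to call. The barriers in a conductor-like polarizable continuum model of toluene are 26.9 kcal/mol for the isopropyl member and 25.7 kcal/mol for the oxazol-2-yl member; the gap is 1.2 kcal/mol, and the lower barrier is the oxazol-2-yl member's. From the gas phase to the conductor-like model of toluene the isopropyl member's barrier moves by +1.0 kcal/mol and the oxazol-2-yl member's by +0.8 kcal/mol; taken as the oxazol-2-yl member's barrier less the isopropyl member's, the gap is -1.0 kcal/mol in the gas phase and -1.2 kcal/mol in the conductor-like model of toluene, a move of 0.2 kcal/mol. Across 350 counted pairs of 307 reactions in this class, the median size of a barrier's move is 0.8 kcal/mol, that of a gap's move 0.2 kcal/mol; 0.4 kcal/mol or less is the move of eight gaps in ten; the order that is called in the gas phase, in 237 pairs, stands in the conductor-like model of toluene in 224, is turned round in none and is too close to call in 13; the count takes in this pair too. When a further pair of the class is taken up, the gap in the gas phase stands for the gap in the conductor-like model of toluene, give or take 0.4 kcal/mol in eight cases of ten; a barrier by itself moves by 0.8 kcal/mol in the median, at least twice as far as a gap (0.2 kcal/mol); the 0.4 kcal/mol comes from the spread of the gaps' moves and says nothing of the error of the continuum model. This pair's own move of the gap, 0.2 kcal/mol, lies within the 0.4 kcal/mol that covers eight cases of ten; and an order that cannot be called in the gas phase is called in the conductor-like model of toluene: the lower barrier is the oxazol-2-yl member's.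

How often such an estimate holds was counted on some computed cases of the class; for further cases it may hold less often.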